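Student: What happens in the ring, and how high is the climb, when a hydrogen on a pyrazole carbon hops to the carbon next door?

Start with what the drawing gives you. The reactant is `C[c:6]1[n:3][n:5](C)c[cH:8]1`, a five-membered ring with two adjacent nitrogens. C6 carries a methyl group and is bonded to the ring nitrogen N3 on one side and to C8 on the other. C8 carries H8. N5, the neighbour of N3, carries the second methyl group. The product is `C[C@@H:6]1[N-:3][N:5](C)C=[C+:8]1`. There C6 holds four substituents, among them the methyl group and the former H8, N3 is drawn with a negative formal charge, and C8 is drawn with a positive formal charge and without its hydrogen. Two bonds change as drawn: C8-H8 breaks and C6-H8 forms. H8, C6 and C8 make up a ring of three atoms at the transition state.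

What would one expect from the structures alone? The forecaster reasoned that the ring would give up its cyclic conjugation once C6 became saturated. It thought that the methyl group on C6 would offer hardly any help to the product. The forecaster concluded that the product should be a high-lying isomer and that the step should be strongly uphill. From that it inferred that the transition state would be late. The forecaster pictured H8 sliding over the short carbon-carbon bond, so that the two bonds to H8 should change together. It expected a single transition state, with one stage and no intermediate. It also guessed a value for the barrier.

Now walk along the path. Two conventions are needed at this point. For the energies, what follows is electronic energy at B3LYP-D3(BJ)/def2-SVP in the gas phase wherever nothing else is named, with each barrier counted from the minimum at the reactant end of the path. For the bonding, the charges are IAO charges and the bond orders are of Wiberg's kind, in the IAO basis.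

Look at H8 near the start of the stretch, and ask how it stands between its two carbons: at 5% of the stretch of the path in which the bonds change the electronic energy at B3LYP-D3(BJ)/def2-SVP in the gas phase is 52.9 kcal/mol above the minimum at the reactant end of the path, with C6-H8 at 1.75 Å (bond order 0.05), C8-H8 at 1.14 Å (0.88).

Next, keep your eye on the same two distances and go to the other end of the stretch. There, at 99% of that stretch the energy is 84.9 kcal/mol, with C6-H8 at 1.12 Å (bond order 0.82), C8-H8 at 1.92 Å (0.06).

Where does the top lie between these two points? The calculation finds that the transition state lies at 59% of the stretch of the path in which the bonds change. On the position, the blind forecast that the transition state would be late holds: judged by how far the bond changes have come, the transition state is late.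

How many stages does the path have? On that count, the forecast that the path would run in one stage holds: the path has a single stage.

Do the two bonds to H8 change one after the other? On the sequence, the forecast that the two bonds would change together along the path is left without a verdict here.

That leaves the height of the climb. For the top of the path the calculation gives a barrier of 86.8 kcal/mol in electronic energy above the minimum at the reactant end of the path at B3LYP-D3(BJ)/def2-SVP in the gas phase. On the same geometries the calculation gives a barrier of 84.0 kcal/mol in electronic energy above the minimum at the reactant end of the path at ωB97M-V/def2-TZVP//B3LYP-D3(BJ)/def2-SVP in the gas phase. On the height, the blind forecast of 72.0 kcal/mol for the barrier in electronic energy above the minimum at the reactant end of the path at B3LYP-D3(BJ)/def2-SVP in the gas phase came out 14.8 kcal/mol too low.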